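In `C[C:1](/N=[CH:6]\[C:7](C)=O)=[O:4]` the imine nitrogen bears an acetyl group whose carbonyl carbon is C1 and whose carbonyl oxygen is O4. The imine carbon C6 carries one hydrogen and a second acetyl group, attached through its carbonyl carbon C7. Each of C1 and C7 holds a methyl group. The product `C[C:1]1([O:4][C:7](C)=O)N=[CH:6]1` contains a three-membered ring made of C1, the nitrogen and C6, with the carbon-nitrogen double bond still at C6. C1 in this ring keeps its methyl group and now bears an acetoxy group, in which O4 links C1 to C7.

Reading the two drawings against each other gives the list of changes. C1-C6 forms and closes the small ring. C7-O4 forms, and this places the acetyl group on oxygen. C7-C6 breaks, and this frees the acetyl group from the imine carbon. C1-O4 drops to a single bond. The acetyl group therefore moves from carbon to oxygen in the same step in which the ring closes, and the reacting atoms C1, O4, C7 and C6 form a ring of four atoms at the transition state.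

Three questions are open. Do the migration of the acetyl group and the ring closure run side by side, or one after the other? Where on the path does the transition state lie? How high is the barrier?

Two conventions are needed for what comes next. For the energies, unless something else is named, an energy here is an electronic energy at B3LYP-D3(BJ)/def2-SVP in the gas phase, and a barrier is counted from the minimum at the reactant end of the path. For the bonding, the charges are IAO charges and the bond orders are of Wiberg's kind, in the IAO basis.

The place to begin is the reactant end of the stretch, where the matter of interest is how close O4 stands to C7 and C1 to C6 while the acetyl group still sits on C6: at 1% of the stretch of the path in which the bonds change the electronic energy at B3LYP-D3(BJ)/def2-SVP in the gas phase is 9.7 kcal/mol above the minimum at the reactant end of the path, with C1-C6 at 2.23 Å (bond order 0.03), C7-O4 at 2.20 Å (0.10), C7-C6 at 1.54 Å (0.93).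

The next thing to look at is the acetyl carbon C7 in the middle of the stretch, held between the carbon it is leaving and the oxygen it is going to, and beside it the ring-closing contact. In the calculation, at 51% of that stretch the energy is 59.1 kcal/mol, with C1-C6 at 2.12 Å (bond order 0.07), C7-O4 at 1.66 Å (0.51), C7-C6 at 2.13 Å (0.49).

Which pair of changes belongs to the transfer itself? Along the path C7-C6 and C7-O4 change together. And how does the ring closure relate to the transfer? Here along the path C1-C6 lags behind C7-O4.

Where is the top of the profile? The computed path shows that the transition state lies at 75% of the stretch of the path in which the bonds change, and judged by how far the bond changes have come, the transition state is late.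

What remains is the height of that point. The path's own level yields a barrier of 76.3 kcal/mol in electronic energy above the minimum at the reactant end of the path at B3LYP-D3(BJ)/def2-SVP in the gas phase. A single-point energy on the same geometries gives a barrier of 72.3 kcal/mol in electronic energy above the minimum at the reactant end of the path at ωB97M-V/def2-TZVP//B3LYP-D3(BJ)/def2-SVP in the gas phase.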